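On seeing `C=C(C)CCC[C@]1(C)C2=CCC[C@](C)(C[C@@H](c3ccoc3)[OH:4])[C@H]2CC[C@H]1C.CC(C)[C:9](=O)[n+:2]1ccc(N2CCCC2)cc1.CC(=O)[O-:8]>>C=C(C)CCC[C@]1(C)C2=CCC[C@](C)(C[C@@H](c3ccoc3)[O:4][C:9](=O)C(C)C)[C@H]2CC[C@H]1C.CC(=O)[OH:8].c1c[n:2]ccc1N1CCCC1`, the forecaster thought of the alcohol oxygen O4 attacking the activated carbonyl carbon C9, with acetate pulling off H4. In kind, the step is an acyl transfer from an acyl pyridinium ion to an alcohol, with a carboxylate taking the proton. The forecaster was shown the structures, the bonds that change, the method and what was asked, but no number.

The structures as drawn are plain enough. The substrate carries its hydroxyl group on a carbon that also bears a furan ring. The isobutyryl pyrrolidinopyridinium has its acyl carbon C9 on the ring nitrogen N2, which holds the positive charge, and a pyrrolidine ring stands across the ring from N2. The acetate holds the negative charge on O8. Between the two sides O4-C9 and H4-O8 form, while C9-N2 and O4-H4 break.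

The forecaster expected the reactants in the gas phase to sit as a tightly bound ion pair. It reasoned that part of that binding would be given up at the transition state. The forecaster argued that neutralising the charges should pull the whole step strongly downhill. The cation was thought to be very electrophilic, and acetate was thought to be a strong base in the gas phase. The forecaster judged that the pyrrolidine group would weaken the pull of the acyl group somewhat. It expected the branched isobutyryl group and the substituted carbinol carbon to add cost at C9. The forecaster concluded that some barrier would remain.

For the transition state, the forecaster pictured C9 turning pyramidal as O4 bonded. It expected C9-N2 to be stretched and not fully broken, since loss of the neutral pyridine should come easily once the proton had moved. The forecaster thought the alcohol needed deprotonating to attack well. It expected the basic oxygen O8 to pull hard on H4. The forecaster pictured O4-H4 as clearly stretched, with H4 shared between O4 and O8 and slightly nearer O4.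

A neural network potential named OrbMol v2 provided both geometries and energies. The potential approximates ωB97M-V with def2-TZVPD. A small network trained on like steps at the potential's target DFT level corrected the electronic energies. The zero is the minimum at the start of the path, in gas-phase electronic energy; in that minimum the molecules form one complex.

The step as drawn comes with a reaction energy of -20.0 kcal/mol from start to end of the path, the products staying together as one complex. The climb is a 16.1 kcal/mol barrier. The blind guess of 12.0 kcal/mol for the barrier proved 4.1 kcal/mol too low. Just one starting arrangement and conformer of the partners was followed.

Now the atoms at the reacting centre. GFN2-xTB provided the bond orders, of Wiberg's kind.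

Take the new link to the acyl carbon. The transition state shows an O4-C9 length of 2.11 Å in the transition structure, and the product has an O4-C9 length of 1.36 Å in the path's last minimum. The saddle point also carries O4-C9 with a bond order of 0.27 at the transition state.

On the acetate side, the transition state has H4-O8 measuring 1.11 Å at the transition state, and the product has an H4-O8 separation of 0.98 Å at the end of the path. The saddle point also carries H4-O8 with a bond order of 0.56 at the transition state.

Next comes the bond to the pyridine nitrogen. The reactant side has C9-N2 of length 1.46 Å at the path's start. The transition state has C9-N2 with a bond order of 0.82 at the saddle point and a C9-N2 distance of 1.53 Å at the saddle point. The forecast of 1.70 Å for C9-N2 lay 0.17 Å too long.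

That leaves the hydroxyl group of the substrate. The reactant side has an O4-H4 length of 1.00 Å at the path's reactant end. The transition state has O4-H4 with a bond order of 0.27 at the transition state and an O4-H4 distance of 1.34 Å at the saddle. The forecast of 1.20 Å for O4-H4 was 0.14 Å too short. The guess that H4 would sit slightly nearer O4 did not hold, as it lies nearer O8 at the saddle. Zero-point energy is left out of the electronic energies, and a hydrogen moves in this step. The path ends with the pyridine off the carbon, and a shallow adduct in between cannot be ruled out at the reference level.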